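Two new bonds have to be made in `C[C:8](=[O:9])[C:10](C1CCCC1)=[C:4]=[O:6].FC(F)(F)[CH:5]=[O:1]>>C[C:8]1=[C:10](C2CCCC2)[C:4](=[O:6])[O:1][C@H:5](C(F)(F)F)[O:9]1`: O9-C5 and C4-O1. As drawn, nothing breaks outright; the rest is a change of bond order. C5-O1 drops to a single bond, C10-C4 drops to a single bond, O9-C8 drops to a single bond, and C8-C10 rises to a double bond. Read off the product, the atoms O9, C8, C10, C4, O1 and C5 close a ring of six. As drawn, from left to right, this step is a [4+2] cycloaddition of an alpha-oxoketene with a carbonyl compound to a 1,3-dioxin-4-one.

What has to be known before any of this can be weighed? A barrier, and the level of theory that stands behind it. The saddle point and the minima on both sides were optimised at B3LYP-D3(BJ)/def2-SVP, and every other level here is a single point on those geometries. How high is the barrier there? From which starting point is it counted? What is the balance between the two sides? How much does each number differ at another level?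

The level is B3LYP-D3(BJ)/def2-SVP in the gas phase and the energies are given in electronic energy, unless something else is named; a barrier is counted from the separated molecules. The calculation then finds a 1.2 kcal/mol barrier in electronic energy above the separated molecules at B3LYP-D3(BJ)/def2-SVP in the gas phase. For the balance of the two sides there stands a reaction energy of -36.4 kcal/mol in electronic energy between the separate, relaxed molecules of the two sides at B3LYP-D3(BJ)/def2-SVP in the gas phase.

A sceptic asks next about the starting point. What if the count begins at the complex of the two partners? Then the step shows a 10.0 kcal/mol barrier in electronic energy above the complex of the two partners at B3LYP-D3(BJ)/def2-SVP in the gas phase. Counted from the complex of the two partners the barrier in electronic energy at B3LYP-D3(BJ)/def2-SVP in the gas phase is 8.8 kcal/mol higher than counted from the separated molecules. The depth of the complex is no sharp number here: in a double-zeta basis close partners borrow each other's basis functions, and that lowers both the complex and the transition state by a few kcal/mol against the separated molecules.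

Now the levels beyond the optimisation. What changes if the functional stays and the basis set alone is replaced? That single point returns a 5.3 kcal/mol barrier in electronic energy above the separated molecules at B3LYP-D3(BJ)/def2-TZVP//B3LYP-D3(BJ)/def2-SVP in the gas phase. Going from B3LYP-D3(BJ)/def2-SVP to B3LYP-D3(BJ)/def2-TZVP//B3LYP-D3(BJ)/def2-SVP, in electronic energy in the gas phase, raises the barrier, counted from the separated molecules, by 4.1 kcal/mol. For the two sides it returns a reaction energy of -27.0 kcal/mol in electronic energy between the separate, relaxed molecules of the two sides at B3LYP-D3(BJ)/def2-TZVP//B3LYP-D3(BJ)/def2-SVP in the gas phase.

What remains open is the case where functional and basis set are both replaced. Which barrier comes out then? The second single point brings a 7.1 kcal/mol barrier in electronic energy above the separated molecules at ωB97X-D/6-311+G(d,p)//B3LYP-D3(BJ)/def2-SVP in the gas phase. Going from B3LYP-D3(BJ)/def2-SVP to ωB97X-D/6-311+G(d,p)//B3LYP-D3(BJ)/def2-SVP, in electronic energy in the gas phase, raises the barrier, counted from the separated molecules, by 5.9 kcal/mol. Its figure for the two sides is a reaction energy of -30.6 kcal/mol in electronic energy between the separate, relaxed molecules of the two sides at ωB97X-D/6-311+G(d,p)//B3LYP-D3(BJ)/def2-SVP in the gas phase.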